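`COC(OC)[C:8](=[CH2:7])[CH2:9][Se@@:5](C)=[O:2]`

C7-O2 has to be made and C9-Se5 has to be broken, and the drawing is the only thing to start from: `COC(OC)[C:8](=[CH2:7])[CH2:9][Se@@:5](C)=[O:2]>>COC(OC)[C:8]([CH2:7][O:2][Se:5]C)=[CH2:9]`. The step drawn here, read from left to right, is a [2,3]-sigmatropic rearrangement of an allylic sulfoxide or selenoxide (the Mislow-Evans type).

Trust nothing that the drawing does not show, so read it atom by atom. On the left, Se5 carries a methyl group and is bonded to C9 and doubly to O2. C9 is a methylene carbon joined to C8, and C8 is joined by its double bond to the methylene end C7. C8 also bears a carbon with two methoxy groups, and that carbon is untouched in the drawing. On the right, O2 stands between C7 and Se5, and Se5 keeps its methyl group and O2. The drawing also demands this: Se5-O2 drops to a single bond, C7-C8 drops to a single bond, and C8-C9 rises to a double bond. The atoms in play are Se5, O2, C7, C8 and C9, and at the transition state they form a ring of five atoms.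

Distances and bond orders are what can test all this, and energies come with them. By bond order is meant the Wiberg bond order in the IAO basis. The level is B3LYP-D3(BJ)/def2-SVP in the gas phase and the energies are given in electronic energy, unless something else is named; a barrier is counted from the minimum at the reactant end of the path.

So what do the two bonds named at the outset look like at a point on the climb: how far is O2 from C7, and how much order does C9-Se5 carry? At 26% of the stretch of the path in which the bonds change the electronic energy at B3LYP-D3(BJ)/def2-SVP in the gas phase is 9.8 kcal/mol above the minimum at the reactant end of the path, with C7-O2 at 2.50 Å (bond order 0.11), C9-Se5 at 2.22 Å (0.66).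

Where on that stretch does the transition state lie? The transition state lies at 51% of the stretch of the path in which the bonds change.

What share of their change in bond order have C7-O2 and C9-Se5 made at that point? The two forming and breaking bonds have made 39% of their change in bond order at the transition state, on average: by that measure (under 40% early, over 60% late) it is early; where it lies on the way, in per cent of the stretch, is another measure. The path runs in one stage.

How high is the saddle point that Se5, O2, C7, C8 and C9 have to pass? The calculation gives this step a barrier of 13.3 kcal/mol in electronic energy above the minimum at the reactant end of the path at B3LYP-D3(BJ)/def2-SVP in the gas phase. Beside it stands a barrier of 19.6 kcal/mol in electronic energy above the minimum at the reactant end of the path at ωB97M-V/def2-TZVP//B3LYP-D3(BJ)/def2-SVP in the gas phase.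

And on the far side of the saddle point, how much is left of C9-Se5, and how much stands of C7-O2? At 99% of the stretch of the path in which the bonds change the electronic energy at B3LYP-D3(BJ)/def2-SVP in the gas phase is 4.7 kcal/mol below the minimum at the reactant end of the path, with C7-O2 at 1.46 Å (bond order 0.91), C9-Se5 at 2.91 Å (0.05). The point at 99% of that stretch is not the path's end: its energy stands 9.7 kcal/mol above the minimum at the product end of the path. The step has a -14.4 kcal/mol reaction energy in electronic energy between the minima at the two ends of the path at B3LYP-D3(BJ)/def2-SVP in the gas phase.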